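In `[N-:6]=[N+:2]=[O:8].COC(=O)[C:9]#[C:4]C(C)(C)C>>COC(=O)[c:9]1[n:6][n:2][o:8][c:4]1C(C)(C)C` the bonds that have to be made are O8-C4 and N6-C9, and the bonds that have to give up bond order are O8-N2 and C4-C9. The step drawn here, read from left to right, is a 1,3-dipolar cycloaddition of nitrous oxide to an alkyne. On the left stands nitrous oxide, `[N-:6]=[N+:2]=[O:8]`, a chain of three atoms with N2 in the middle, drawn with a double bond to N6 on one side and a double bond to O8 on the other. N2 carries a formal plus charge and N6 a formal minus charge, while O8 is drawn neutral. Beside it stands the alkyne, `COC(=O)[C:9]#[C:4]C(C)(C)C`, whose triple bond runs between C4 and C9. C9 carries a methyl ester group through the ester carbon, and C4 carries a tert-butyl group through its quaternary carbon. The oxygen end of the chain becomes bonded to the carbon with the tert-butyl group, and the nitrogen end to the carbon with the ester. Nothing leaves: the right side is one molecule, `COC(=O)[c:9]1[n:6][n:2][o:8][c:4]1C(C)(C)C`, containing every atom of the two on the left. Its five-membered ring runs O8, N2, N6, C9, C4 and back to O8, with one oxygen, two nitrogens and two carbons. O8-N2 drops to a single bond, and C4-C9, a triple bond on the left, is a ring bond on the right. The formal charges on N2 and N6 are gone from the product. Throughout this class two molecules become one; both reaction energies are differences between the separate, relaxed molecules of the two sides, product side less reactant side; geometries, harmonic frequencies and energies are all computed at B3LYP-D3(BJ)/def2-SVP in the gas phase; each species counts as an ideal gas at 1 atm, 298.15 K. A correction of +17.2 kcal/mol leads from this step's reaction energy of -48.9 kcal/mol in electronic energy to -31.7 kcal/mol in free energy. +15.4 kcal/mol is the entropy term by itself: two freely moving molecules have become one, which trades translation and rotation for vibration; beside the entropy term stands +1.8 kcal/mol of zero-point energy and thermal enthalpy. Over all 22,021 computed steps in which two molecules become one, whatever their class, none larger than 28 non-hydrogen atoms, the correction has a median of +18.1 kcal/mol, and four in five lie between +16.1 kcal/mol and +19.7 kcal/mol; where no class is known, add 18.1 kcal/mol to the electronic reaction energy and keep a margin of 2.0 kcal/mol. That count is mostly of cycloadditions, though, and a whole class of any kind can lie outside its margin, often at about 15 kcal/mol. Narrowed to this class (56 counted steps) the median correction is +15.6 kcal/mol and four in five fall between +14.5 kcal/mol and +16.6 kcal/mol; this step lies over that range. For a further step of the class: add 15.6 kcal/mol to its electronic reaction energy to obtain the one in free energy; margin 1.1 kcal/mol, as far as that range reaches from the median; the margins told here describe the correction's spread, not the reaction energy's accuracy. On this step the coarser rule gives -30.8 kcal/mol against -31.7 kcal/mol computed: 0.9 kcal/mol apart, inside the coarser rule's margin of 2.0 kcal/mol. Worked with the class's median, -48.9 kcal/mol plus 15.6 kcal/mol comes to -33.3 kcal/mol, 1.6 kcal/mol from the computed -31.7 kcal/mol, outside the class's margin of 1.1 kcal/mol; the nearer estimate is the coarser one.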